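Look at the drawing first: `O=C(Nc1cccc(Nc2ncnc3ccc(-c4ccc(Cl)nc4)cc23)c1)[CH:8]=[CH2:5].C[C:9](C)C>>C[C:9](C)(C)[CH2:5][CH:8]C(=O)Nc1cccc(Nc2ncnc3ccc(-c4ccc(Cl)nc4)cc23)c1`. C8 carries the amide carbonyl, and the amide nitrogen carries a benzene ring that links on to the rest of the substrate. C5 is the methylene end of the alkene, with two hydrogens on it. C9 is the radical carbon of the tert-butyl radical, and it carries three methyl groups. One new bond is drawn: C5-C9 forms. C5-C8 drops to a single bond, and C8, next to the carbonyl, is the radical carbon of the product. As drawn, the step is an addition of a carbon radical to the methylene end of an alkene that bears a carbonyl group. A neural network potential, OrbMol v2, did the calculation.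

That leaves a few things to ask. How near do C5 and C9 come at the transition state? How much has C5-C8 stretched there? How high is the barrier, and where does the step finish?

The optimised transition state has C5-C9 measuring 2.32 Å at the transition state, alongside C5-C8 measuring 1.35 Å. For comparison, the substrate has C5-C8 measuring 1.32 Å at the reactant end of the path. The product has C5-C8 measuring 1.48 Å at the product end of the path and C5-C9 measuring 1.56 Å.

Now for the energies: barriers start at the separated molecules and are given as gas-phase free energy (Grimme, 1 M), unless said otherwise. So how high is the climb for these two partners? The calculation gives a barrier of 9.8 kcal/mol. Only one starting conformer was followed. And where does the step finish? For the step as a whole there is a reaction energy that comes to -14.2 kcal/mol between the separate, relaxed molecules of the two sides. A class correction from DFT has the separated reactants raised by four tenths of a kcal/mol. The potential was fitted to ωB97M-V/def2-TZVPD.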